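`C=C[C:1]#[N+:4][O-:7].c1coc([C:9]#[N:3])n1>>C=C[c:1]1[n:4][o:7][c:9](-c2ncco2)[n:3]1`

`C=C[C:1]#[N+:4][O-:7].C1COC([C:9]#[N:3])O1>>C=C[c:1]1[n:4][o:7][c:9](C2OCCO2)[n:3]1`

The pair shown is made of two reactions of a single class: from left to right as drawn, a 1,3-dipolar cycloaddition of a nitrile oxide to a cyano group each time.

The single change between the two reactions is the group on C9: an oxazol-2-yl group in the oxazol-2-yl member, a 1,3-dioxolan-2-yl group in the 1,3-dioxolan-2-yl member. The left-hand side of each holds two molecules. One is the nitrile oxide, identical in both members, with a vinyl group on C1, a triple bond C1-N4, and N4 bonded to O7, with a formal positive charge on N4 and a formal negative charge on O7. The other is the nitrile, whose cyano group consists of C9 and N3. The right-hand side of each holds one molecule, in which C1, N4, O7, C9 and N3 make up a five-membered ring. Two bonds are new on that side in both members: C1-N3 and O7-C9. No connection between atoms is gone: C1-N4 and N3-C9, triple on the left-hand side, are ring bonds on the right-hand side and are no longer drawn triple, and the formal charges on N4 and O7 are absent. The changed group stands directly on C9, an atom whose bonds change: on the cyano carbon at the left, on the ring carbon between O7 and N3 at the right. It is attached through a ring carbon of its own, which in the oxazol-2-yl group lies between a ring oxygen and a ring nitrogen, and in the 1,3-dioxolan-2-yl group between two ring oxygens.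

A difference of 1.0 kcal/mol or less is too close to call; above that, the lower reaction energy is the more negative or less positive one; the four reaction energies are electronic energies, computed at B3LYP-D3(BJ)/def2-SVP; a reaction energy is, for both members, the difference between the separate, relaxed molecules of the two sides, left-hand side subtracted from right-hand side; the same structures, those optimised in the gas phase, are used in both media. The oxazol-2-yl member has a reaction energy of -57.2 kcal/mol in the gas phase, the 1,3-dioxolan-2-yl member one of -57.8 kcal/mol: too close to call, the difference being 0.6 kcal/mol. In a conductor-like polarizable continuum model of acetonitrile the oxazol-2-yl member shows a reaction energy of -55.1 kcal/mol, the 1,3-dioxolan-2-yl member one of -53.6 kcal/mol; the difference comes to 1.5 kcal/mol, and the lower value belongs to the oxazol-2-yl member. The difference, the 1,3-dioxolan-2-yl member's reaction energy less the oxazol-2-yl member's, is itself a reaction energy: that of a formal exchange, the 1,3-dioxolan-2-yl member's reaction run forwards and the oxazol-2-yl member's run backwards. Between the gas phase and the conductor-like model of acetonitrile the shifts in reaction energy are +2.1 kcal/mol for the oxazol-2-yl member, +4.2 kcal/mol for the 1,3-dioxolan-2-yl member; the difference between the two changes by 2.1 kcal/mol, from -0.6 kcal/mol to +1.5 kcal/mol. Within the class (60 counted pairs from 45 reactions), a pair's difference changes by a median of 0.8 kcal/mol, against 3.8 kcal/mol for a reaction energy alone, both as sizes; in eight pairs out of ten the change is 1.1 kcal/mol or less; for the 39 pairs that can be ranked in the gas phase, the ranking in the conductor-like model of acetonitrile is the same in 35, reversed in none and too close to call in 4; this pair was itself counted. On a further pair from this class, carry the difference in the gas phase over unchanged; eight times out of ten the difference in the conductor-like model of acetonitrile lies within 1.1 kcal/mol of that; of the 39 ranked pairs the ranking survives in 35; single reaction energies are shifted at least twice as much, 3.8 kcal/mol against 0.8 kcal/mol in the median; agreement between the two settings is counted; the accuracy of the continuum model is a separate matter. This pair's own difference changes by 2.1 kcal/mol between the two settings, outside the rule's 1.1 kcal/mol; no ranking can be given in the gas phase; in the conductor-like model of acetonitrile the oxazol-2-yl member is the lower.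

How often such an estimate holds was counted on some computed cases of the class; for further cases it may hold less often.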